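Student: Can you take me through two reactions that share no molecule, from their drawings to what the calculation finds for each?

Tutor: Gladly, and we begin where a chemist begins, with the drawings. The first reaction is `O=[C:12]=[C:6](O)[CH:10]=[CH2:2]>>O=[C:12]1[C:6](O)=[CH:10][CH2:2]1`. The second reaction is `OC1[CH:5]([CH:13]=[CH2:4])[CH:3]1[NH2:11]>>[H]/[N:11]=[CH:3]/C(O)/[CH:5]=[CH:13]\[CH3:4]`. Each labelled atom is one that takes part. Let us read each drawing atom by atom, and only then turn to the calculation.

Take the first reaction. What goes in is an open chain of four carbons, C12, C6, C10 and C2, with two oxygens attached. At one end stands a ketene unit: C12 holds a terminal oxygen by one double bond and C6 by another, and it carries no hydrogen. C6 bears a hydroxyl group and is joined by a single bond to C10. C10 and C2 make up a vinyl group, with one hydrogen on C10 and two on C2. Along the chain, two double bonds therefore stand on either side of one single bond.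

In the product these four carbons form a ring of four atoms. C2-C12 forms, and it is the one new bond of the reaction. Nothing breaks outright; the other changes are changes of bond order. C6-C12 drops to a single bond, C6-C10 rises to a double bond and C10-C2 drops to a single bond. At the end there is a ring ketone at C12, a ring double bond between C6 and C10 with the hydroxyl group on C6, and a methylene group at C2 that is now tied to C12. The hydroxyl group stays on C6, and the four bonds to hydrogen present at the start are all present at the end. At the transition state the reacting atoms form a ring of four atoms. The calculation takes the open chain over one saddle point to the ring. The level is ωB97M-V/def2-TZVP on geometries from B3LYP-D3(BJ)/def2-SVP in the gas phase throughout; each barrier is counted from the minimum at the reactant end of the path. Zero-point and thermal terms come from a frequency calculation at B3LYP-D3(BJ)/def2-SVP, at 298.15 K. The barrier of the first reaction, kind by kind, in kcal/mol: 21.6 (electronic energy), 21.1 (with zero-point energy), 20.5 (enthalpy), 21.9 (free energy, harmonic, 1 atm), 21.8 (free energy, low modes after Grimme, 1 M).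

Now the second reaction, which begins from a ring of three carbons. One ring carbon has no label in the drawing and bears a hydroxyl group. C5 bears a vinyl group made of C13 and C4, and C3 bears an amino group, N11 with its two hydrogens, one of them named H11. Each of the three ring carbons also holds one hydrogen. The product is an open chain, with no ring left. Reading along it, N11 is double-bonded to C3, C3 is joined to the carbon with the hydroxyl group, that carbon is joined to C5, C5 is double-bonded to C13, and C13 is joined to C4, which ends as a methyl carbon.

One bond forms here, two break and three change their order. C4-H11 forms and N11-H11 breaks, so H11 passes from nitrogen to carbon. C3-C5 breaks, so the ring opens. C3-N11 rises to a double bond, C5-C13 rises to a double bond and C4-C13 drops to a single bond. The carbon with the hydroxyl group keeps its two carbon neighbours, its oxygen and its hydrogen. At the end the amino group has given way to an imine with one hydrogen left on N11, and the vinyl group to a double bond between C5 and C13 next to a methyl group. At the transition state the reacting atoms form a ring of six atoms, H11, N11, C3, C5, C13 and C4. One saddle point links the starting ring with the open chain in the calculation. From electronic energy to free energy, the second reaction's barrier in kcal/mol reads 26.5 (electronic energy), 23.1 (zero-point energy added), 22.6 (enthalpy), 24.6 (free energy, harmonic, 1 atm), 24.0 (free energy, low modes after Grimme, 1 M).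

Look again at the left side of each drawing, where a single molecule stands. Moving the standard state from 1 atm to 1 M leaves both free-energy barriers as they are: in each reaction one species goes in and one saddle point comes out. Apart from the standard state, the last step moves the first reaction's barrier by -0.1 and the second's by -0.6 kcal/mol: the low modes' treatment after Grimme.

Now lay the two drawings next to one another. The first reaction makes a ring and the second reaction opens one. The first ends with four ring atoms; the second starts with three and ends with none. In both, a vinyl group is used up, and its terminal carbon ends with four single bonds. In both a hydroxyl group rides along on a carbon, and its oxygen is not among the named atoms. The first holds a ketene carbon and no nitrogen; the second holds nitrogen and no ketene carbon. The new bond of the first joins carbon to carbon, and that of the second joins carbon to hydrogen. Four bonds change in the first and six in the second. The two differ in much else besides. Side by side, one or more of the bonds that form or break in the second reaction end at a hydrogen atom, in the first reaction none does; both start from one molecule and end as one; the two are paired because their electronic barriers lie within 5.0 kcal/mol, their heavy atoms within three, they share no molecule and are not of one class. In electronic energy the second reaction's barrier is the higher by 4.9 kcal/mol, in free energy (low modes after Grimme, 1 M) by 2.2 kcal/mol: the gap has shrunk by 2.7 kcal/mol. Zero-point energy gives +2.9, the step to enthalpy -0.1, the step to free energy -0.6 and the last step +0.5 kcal/mol to the first reaction's barrier less the second's: in sum +2.7 kcal/mol, from -4.9 kcal/mol in electronic energy to -2.2 kcal/mol in free energy (low modes after Grimme, 1 M); a plus raises the first reaction's barrier against the second's. Of the four steps zero-point energy moves the gap most; among pairs of this kind (a hydrogen at the changing bonds in one reaction alone; both from one molecule to one) drawn as this one is, computed alike, in which one step leads at all, it is that step in 74 of every 100; zero-point energy and the step to free energy pull against each other. With zero-point energy the second reaction's barrier changes by -3.4 and the first reaction's by -0.5 kcal/mol: the lower step, by 2.9 kcal/mol, is the second reaction's.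

N11-H11, in the second reaction, sits on the amino group at C3, one corner of the drawn ring. In the calculation, above 2,500 cm-1 the first reaction has four modes in the reactant and four at the saddle point, the second nine and eight; in both the first count equals the number of bonds to hydrogen atoms; the second reaction has one such mode fewer at its saddle point and one bond to hydrogen that breaks, N11-H11; the first reaction has none fewer and none that breaks. Hydrogens in the first drawing sit on carbon and oxygen, in the second on carbon, oxygen and nitrogen. With the stretches of bonds to hydrogen set apart from everything else, of the two zero-point steps the modes above 2,500 cm-1 give 0.0 in the first reaction and -5.0 kcal/mol in the second, 5.0 kcal/mol apart, the lower in the second reaction; all other modes together give -0.5 in the first and +1.6 kcal/mol in the second. H11 leaves N11 and ends on C4 in the second reaction. In our own pair, as in 79 of 100 pairs of this kind, the reaction with a hydrogen among the atoms whose bonds form or break has the lower zero-point step; this share is counted over all pairs of the kind, and asks only which zero-point step is the lower. Stretches of bonds to hydrogen make up the modes above 2,500 cm-1; the second reaction's saddle point has one such stretch fewer than the reactant, that of the bond to hydrogen that breaks, and that stretch's zero-point energy comes off the barrier; all other modes together take back 2.1 kcal/mol of the 5.0 kcal/mol that the modes above 2,500 cm-1 put between the two zero-point steps.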